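The question is how high the barrier of the step `c1(cc(cc(C(=O)O)c1O)C1(CCC1)C#N)NS(c1c(OC[CH:9]=[CH2:3])[c:5]c(cc1)Br)(=O)=O>>c12[c:5]([CH2:3][CH:9]CO2)c(ccc1S(Nc1c(c(C(=O)O)cc(C2(C#N)CCC2)c1)O)(=O)=O)Br` lies and where the step ends in energy.

C5 is the radical carbon of the bromo-substituted aromatic ring. One of its neighbours bears the bromine, and the other bears the oxygen of the allyl ether. The sulfonamide group stands on the next ring carbon beyond the oxygen-bearing carbon. The allyl group runs from that oxygen through a methylene group to C9, which is joined by a double bond to C3, the terminal methylene carbon. The second aromatic ring, with its hydroxyl, carboxylic acid and cyanocyclobutyl groups, is drawn alike on both sides.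

Bond C3-C5 forms, and no bond breaks as drawn. C3-C9 becomes single, so C9 carries the unpaired electron in the product.

The change drawn is an attack of an aryl radical on an allyl group that makes a six-membered ring.

How close are C3 and C5 in the transition state, and how far has C3-C9 stretched there? The transition state has C3-C5 of length 2.31 Å in the transition state and a C3-C9 distance of 1.34 Å at the saddle point. The double bond of the allyl group shows C3-C9 at 1.32 Å at the path's start. The closed ring has a C3-C5 separation of 1.51 Å at the end of the path and a C3-C9 distance of 1.48 Å at the product end of the path.

What remains is the energy. For all energies here, the measure is gas-phase free energy (1 atm, 298 K, low modes treated after Grimme), from the path's first minimum. The geometries and energies stem from OrbMol v2 (a neural network potential). The calculation finds a barrier that comes to 6.2 kcal/mol. For the balance of the whole step it gives a reaction energy of -39.4 kcal/mol from one end of the path to the other. The barrier is that of one starting conformer. The potential imitates ωB97M-V in def2-TZVPD.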